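`C[C:8]#[N+:5][CH2-:9].C[C:4]1=[CH:6]C1>>C[C:8]1=[N:5][CH2:9][C@:4]2(C)C[C@H:6]12`

`[CH:8]#[N+:5][CH2-:9].C[C:4]1=[CH:6]C1>>C[C@@:4]12C[C@@H:6]1[CH:8]=[N:5][CH2:9]2`

Taken from left to right as drawn, the one reaction is a 1,3-dipolar cycloaddition of a nitrile ylide to an alkene and so is the other.

The single change between the two reactions is the group on C8: a methyl group in the methyl member, a hydrogen atom in the hydrogen member. On the left-hand side of each stand two molecules: the nitrile ylide, with its chain C8, N5, C9, and the methylcyclopropene, whose ring double bond joins C4 and C6. On the right-hand side stands one molecule, a five-membered ring of C8, N5, C9, C4 and C6 fused to a three-membered ring along C6-C4. In both members the right-hand side has two bonds that the left-hand side lacks, C8-C6 and C9-C4. No bond is gone; C6-C4 drops to a single bond, and the carbon-nitrogen triple bond stands as a double bond. The changed group sits on C8 on each side, directly on an atom whose bonds change.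

Which member has the lower, that is the more negative, reaction energy is said only for differences above 1.0 kcal/mol; the level B3LYP-D3(BJ)/def2-SVP and the gas phase are common to the four reaction energies; either member's reaction energy is a difference between the separate, relaxed molecules of the two sides: right-hand side less left-hand side; structures are not part of the comparison: reactants and products are those of B3LYP-D3(BJ)/def2-SVP, and so are the harmonic frequencies; the conditions behind a free energy are an ideal gas at 1 atm for each molecule, and 298.15 K; where two molecules become one, the free motion of two is traded for vibration in one, and the entropy so lost puts the reaction energy in free energy above the electronic one. In electronic energy the reaction energy of the methyl member is -95.6 kcal/mol and that of the hydrogen member -94.1 kcal/mol: a difference of 1.5 kcal/mol, and the methyl member lies lower. The methyl member has a reaction energy of -75.1 kcal/mol in free energy, the hydrogen member one of -73.9 kcal/mol: a difference of 1.2 kcal/mol, and the methyl member lies lower. On paper, the hydrogen member's reaction forwards and the methyl member's backwards add up to an exchange, whose energy is the hydrogen member's reaction energy less the methyl member's. As the kind of energy changes, the methyl member's reaction energy shifts by +20.5 kcal/mol, the hydrogen member's by +20.2 kcal/mol; with its sign, the difference is +1.5 kcal/mol before and +1.2 kcal/mol after the change, 0.3 kcal/mol apart. For this class the count runs over 149 pairs, which draw on 176 reactions: the median sizes are 19.3 kcal/mol for the shift of a reaction energy and 0.6 kcal/mol for the change of a difference; in eight pairs out of ten the change stays at 1.0 kcal/mol or less; a lower member can be named in electronic energy in 115 pairs: in free energy the same member is lower in 103, the other in none, and the call is too close in 12; this pair was itself counted. For a pair of the class that was not counted, estimate the difference in free energy by the one in electronic energy; eight times out of ten the two lie within 1.0 kcal/mol; of the 115 ranked pairs the ranking survives in 103; for a single reaction energy the median shift is 19.3 kcal/mol, two times the difference's 0.6 kcal/mol or more; agreement between the two settings is counted; the accuracy of the harmonic treatment is a separate matter. For this pair the rule is off by 0.3 kcal/mol, a miss within the 1.0 kcal/mol that covers eight pairs in ten; the ranking is the same both times: the methyl member lies lower in electronic energy and in free energy.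

How often such an estimate holds was counted on some computed cases of the class; for further cases it may hold less often.

The electronic reaction energies are better taken from ωB97M-V/def2-TZVP, which on the same geometries gives -102.6 kcal/mol for the methyl member and -100.6 kcal/mol for the hydrogen member.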